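The bonds to be made in `O=Cc1ccc([C:9]#[N+:1][S-:4])cc1.[CH:3]#[CH:5]>>O=Cc1ccc(-[c:9]2[n:1][s:4][cH:5][cH:3]2)cc1` are C9-C3 and S4-C5, and no bond between the reacting atoms is broken outright. The step drawn here, read from left to right, is a 1,3-dipolar cycloaddition of a nitrile sulfide to an alkyne. The nitrile sulfide `O=Cc1ccc([C:9]#[N+:1][S-:4])cc1` is a benzene ring with two substituents para to each other: a formyl group on one ring carbon and, on the opposite ring carbon, a chain of three atoms, C9, N1 and S4. C9 is bonded to the ring carbon and joined to N1 by a triple bond. N1 carries the formal positive charge. S4 is the terminal atom of the chain, bonded to N1 alone, and carries the formal negative charge. The partner `[CH:3]#[CH:5]` is acetylene: C3 and C5 are joined by a triple bond, and each bears one hydrogen and no other substituent. The formyl group is bonded to none of the reacting atoms, and it is drawn alike on both sides of the reaction. The two ends of the chain, C9 and S4, are the atoms that take up the alkyne: C9 bonds to C3, and S4 bonds to C5. C9-N1 and C3-C5, both drawn as triple bonds on the left, remain as bonds and are drawn as ring bonds on the right. The product `O=Cc1ccc(-[c:9]2[cH:3][cH:5][s:4][n:1]2)cc1` holds a new five-membered ring, an isothiazole, in which nitrogen and sulfur are neighbours; the formal charges on N1 and S4 are gone, C3 and C5 each keep their hydrogen, and C9 bears the formyl-substituted benzene ring. Electronic energies in the gas phase, barriers from the separated molecules; both levels on geometries from B3LYP-D3(BJ)/def2-SVP. From B3LYP/def2-SVP to B3LYP-D3(BJ)/def2-SVP this step's barrier goes from 12.1 kcal/mol to 6.3 kcal/mol: by -5.8 kcal/mol. That move has a median of -8.1 kcal/mol in its class (322 steps computed alike) and runs from -10.0 kcal/mol to -6.3 kcal/mol in eight of ten: this step lies over the upper end of that span. For a next step of this class computed alike: add the class's median to the barrier at B3LYP/def2-SVP and allow for 1.9 kcal/mol: in eight of ten or more of these steps the sum lay that near the barrier at B3LYP-D3(BJ)/def2-SVP. For this step the sum did not come within the allowance: 4.0 kcal/mol, 2.3 kcal/mol from its barrier at B3LYP-D3(BJ)/def2-SVP; with nothing added the two barriers lie 5.8 kcal/mol apart; this step is one of the 322 steps counted.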